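A: The drawn reaction is `C(=C\C(=O)OC)/c1c[c:2]([O-:4])nnc1-c1ccccc1.C[CH2:7][Br:1]>>c1ccc(cc1)-c1c(/C=C/C(OC)=O)c[c:2]([O:4][CH2:7]C)nn1.[Br-:1]`. On the substrate, O4 sits on ring carbon C2 and carries the formal negative charge; the six-membered ring also holds two adjacent nitrogens, a phenyl group and a chain ending in the ester group. In bromoethane, C7 bears Br1 and a methyl group. Each step is a displacement of halide from an alkyl halide by an aryloxide.

B: And the other member?

A: Allyl bromide, `[Br:1][CH2:7]C=C`, has Br1 on C7 too, and the group on C7 is a vinyl group in place of the methyl group. Only the partner differs. In both members O4-C7 forms and C7-Br1 breaks, with bromide as the second product.

B: What would one expect from that change alone?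

A: The forecaster reasoned that the vinyl group should overlap with the orbital shared at C7 between the incoming oxygen and the departing bromine. That overlap was expected to lower the energy of the transition state. The forecaster thought the methyl group would interfere with the backside approach, and that the flatter vinyl carbon would interfere less.

B: Was anything expected to work against that?

A: The allyl partner might bind a little more strongly to the anion before reaction, which would eat into the advantage. The forecaster expected allyl bromide to have the lower barrier and guessed at the size of the gap. The measure is gas-phase electronic energy, from the two partners' complex, unless noted. The coordinates and energies come from a neural network potential named OrbMol v2. The blind forecast that the allyl bromide member would have the lower barrier holds: the barrier for the bromoethane member, 17.9 kcal/mol, is higher than that for the allyl bromide member, 12.8 kcal/mol. For the size of the gap, the blind forecast of 3.0 kcal/mol for the gap by which the allyl bromide member would lie below the other, turned out 2.1 kcal/mol too small. The path started from one starting conformer.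

B: And the change as one figure?

A: In the calculation, the barrier of the allyl bromide member lies 5.1 kcal/mol below that of the bromoethane member.

B: Now the two transition states. Where do the methyl and vinyl groups stand relative to the changing bonds?

A: Both groups stand on C7, the atom common to the two changing bonds. Ask about the bond forming at oxygen. O4-C7 at the transition state of the bromoethane member, 2.01 Å, is shorter than that bond at the transition state of the allyl bromide member, 2.07 Å.

B: And the bond to bromine?

A: C7-Br1 at the transition state of the bromoethane member, 2.50 Å, and that bond at the transition state of the allyl bromide member, 2.48 Å, are about the same. The potential aims to copy ωB97M-V with def2-TZVPD.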